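Reacting atoms of `C[C:2](C(F)F)=[CH2:6].Clc1ccc([C:8](=[O:5])[O:3][OH:10])cc1>>C[C@@:2]1(C(F)F)[CH2:6][O:10]1.Clc1ccc([C:8]([OH:5])=[O:3])cc1`, as drawn: in the alkene `[CH2:6]=[C:2](C)C(F)F`, C2 carries a methyl group and a difluoromethyl group, and C6 is a plain methylene end. In the peracid `[O:5]=[C:8]([O:3][OH:10])c1ccc(Cl)cc1`, O10 is the terminal oxygen, bonded to O3 and H10; O3 is bonded to the carbonyl carbon C8, which has O5 as its double-bonded oxygen and a benzene ring with a chlorine para to it. As drawn, from left to right, this step is an epoxidation of an alkene by a peracid (the Prilezhaev reaction). On the product side stand the epoxide `C[C@@:2]1(C(F)F)[CH2:6][O:10]1` and the carboxylic acid `[O:3]=[C:8]([OH:5])c1ccc(Cl)cc1`. The epoxide is a three-membered ring with one oxygen in it. O10 is that oxygen. It passes from O3 to the alkene carbons: O10-O3 breaks, C6-O10 forms and C2-O10 forms. C6-C2 drops to a single bond. C2 now holds four different groups, and the product is drawn with one configuration there. H10 passes from O10 to O5: O10-H10 breaks and H10-O5 forms. At C8 the two oxygens swap roles: O3-C8 rises to a double bond and C8-O5 drops to a single bond, leaving O5 as the hydroxyl oxygen and O3 as the carbonyl oxygen of the acid. Electronic energies in the gas phase are used throughout; the two levels differ in how the energy is computed, not in the structures: the geometries are those of B3LYP-D3(BJ)/def2-SVP; by reaction energy is meant the difference between the separate, relaxed molecules of the two sides. From M06-2X/def2-TZVP to ωB97M-V/def2-TZVP this step's reaction energy goes from -54.5 kcal/mol to -51.2 kcal/mol; that is a shift of +3.3 kcal/mol. Over 503 counted steps of this class, the median shift is +3.1 kcal/mol and eight of ten fall between +2.5 kcal/mol and +3.8 kcal/mol; this step, one of those counted, lies inside that span. As to a further step of the class, the estimate of the reaction energy at ωB97M-V/def2-TZVP is the value at M06-2X/def2-TZVP plus 3.1 kcal/mol; 0.7 kcal/mol is the margin (how far that span reaches from its median); the margin is on the shift between the two levels alone, not on how accurate either level is. On this step: -54.5 kcal/mol plus 3.1 kcal/mol gives -51.4 kcal/mol, where ωB97M-V/def2-TZVP gives -51.2 kcal/mol; the two values lie 0.2 kcal/mol apart, inside the margin.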